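`Clc1cccc(CC[S@@H+:2][SiH2-:4])c1`

In the reactant, silicon Si4 carries two hydrogens and a formal negative charge, and it is bonded to sulfur S2. S2 carries a formal positive charge, the hydrogen H2 and a chain of two methylene groups. The sulfur thus has three neighbours: Si4, H2 and a methylene carbon. The chain leads to a benzene ring with a chlorine at the meta position. The ring, the chlorine and the chain are drawn alike on both sides of the arrow. The reaction as drawn is `Clc1cccc(CC[S@@H+:2][SiH2-:4])c1>>Clc1cccc(CC[S:2][SiH3:4])c1`.

The step drawn here, read from left to right, is a shift of a hydrogen from sulfur to silicon in the Lewis adduct of a silylene with a single thiol molecule, the second half of the insertion into the S-H bond, computed in the gas phase.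

Read across the arrow, Si4-H2 forms and S2-H2 breaks. On the right, Si4 carries three hydrogens and S2, while S2 has two neighbours, Si4 and the methylene carbon of the chain. Neither atom bears a formal charge there. H2 is the atom that changes hands, so the reacting atoms are S2, Si4 and H2. The drawing fixes these atoms and leaves the energies open, along with the place of the transition state on the path.

Energies and bond orders are needed from here on. Throughout, energies are given in electronic energy at B3LYP-D3(BJ)/def2-SVP in the gas phase and a barrier is counted from the minimum at the reactant end of the path, unless something else is named. In the same way, by bond order is meant the Wiberg bond order in the IAO basis, by charge the IAO charge. How long are Si4-H2 and S2-H2 on the climb from the reactant end? 7% into the stretch of the path in which the bonds change, the electronic energy at B3LYP-D3(BJ)/def2-SVP in the gas phase stands at 10.4 kcal/mol above the minimum at the reactant end of the path; Si4-H2 is 2.24 Å long (bond order 0.07), S2-H2 is 1.37 Å long (0.89).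

H2 remains the atom to follow, with its bonds to S2 and Si4. Where does the transition state lie? 64% of the stretch of the path in which the bonds change lies before the transition state. At S2, Si4 and H2, judged by how far the bond changes have come at the transition state, 61% on average (under 40% early, over 60% late), the transition state is late; the per cent of the stretch says where it lies on the way, which is another measure. Across these atoms, along the path the bonds change in one stage.

How high is the barrier up to that transition state? The calculation finds a 15.5 kcal/mol barrier above the minimum at the reactant end of the path, in electronic energy at B3LYP-D3(BJ)/def2-SVP in the gas phase. Set beside it stands a 20.4 kcal/mol barrier above the minimum at the reactant end of the path, in electronic energy at ωB97M-V/def2-TZVP//B3LYP-D3(BJ)/def2-SVP in the gas phase.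

S2 and Si4 stay the atoms to watch on the far side of that saddle point. How long are Si4-H2 and S2-H2 past the transition state? 95% into the stretch of the path in which the bonds change, the electronic energy at B3LYP-D3(BJ)/def2-SVP in the gas phase stands at 9.8 kcal/mol above the minimum at the reactant end of the path; Si4-H2 is 1.51 Å long (bond order 0.85), S2-H2 is 2.02 Å long (0.12). The point at 95% of that stretch is not the path's end: its energy stands 54.2 kcal/mol above the minimum at the product end of the path. The step as a whole has a -44.4 kcal/mol reaction energy between the minima at the two ends of the path, in electronic energy at B3LYP-D3(BJ)/def2-SVP in the gas phase.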